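`CC(=O)O[C:2]1=[CH:7][C:4](=O)[C@H:8]1C>>CC(=O)O/[C:2]([CH:7]=[C:4]=O)=[CH:8]/C`

`C[C@@H:8]1[C:4](=O)[CH:7]=[C:2]1c1c(F)c(F)c(F)c(F)c1F>>C/[CH:8]=[C:2](/c1c(F)c(F)c(F)c(F)c1F)[CH:7]=[C:4]=O`

As drawn, from left to right, either reaction is an electrocyclic ring opening of a cyclobutenone to a vinylketene.

In the acetoxy member and the pentafluorophenyl member alike, the reactant is a cyclobutenone, a four-membered carbon ring that holds a ketone, a ring double bond and a stereocentre bearing a methyl group. The labels run the same way in both. C4 is the carbonyl carbon. C7 carries a hydrogen and is bonded to C4 and C2, and C2 and C7 share the ring double bond. C8 carries the methyl group and a hydrogen, and it is bonded to C2 and C4.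

C4-C8 breaks, and the ring opens there. This is the one bond that breaks in either reaction, and no bond forms between atoms that stood apart in the reactant. C4-C7 rises to a double bond, C2-C8 rises to a double bond, and C7-C2 drops to a single bond.

The one group that differs stands on C2. In the acetoxy member it is an acetoxy group, bound to C2 through its single-bonded oxygen. In the pentafluorophenyl member it is a benzene ring with five fluorine atoms, bound to C2 through a ring carbon. Either group sits directly on a reacting atom: C2 keeps its three neighbours, changes its double-bond partner from C7 to C8, and stands next to C8, one end of the bond that breaks.

Each product is an open-chain vinylketene. C7 and C4 belong to the ketene unit, with the oxygen on C4. C2 and C8 are the carbons of the alkene, with the methyl group on C8 and the acetoxy group or the pentafluorophenyl group on C2.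

The energies in both media rest on the geometries optimised in the gas phase; which barrier is the lower is said only for gaps over 1.0 kcal/mol; every barrier below is an electronic energy at B3LYP-D3(BJ)/def2-SVP; either member's barrier starts from the reactant at its lowest located minimum. For the acetoxy member the barrier in the gas phase is 26.5 kcal/mol, for the pentafluorophenyl member it is 30.7 kcal/mol: the two lie 4.2 kcal/mol apart, and the acetoxy member has the lower barrier. In a conductor-like polarizable continuum model of toluene, the acetoxy member has a barrier of 27.8 kcal/mol and the pentafluorophenyl member one of 31.7 kcal/mol: the two lie 3.9 kcal/mol apart, and the acetoxy member has the lower barrier. The acetoxy member's barrier moves by +1.3 kcal/mol from the gas phase to the conductor-like model of toluene, the pentafluorophenyl member's by +1.0 kcal/mol; taken as the pentafluorophenyl member's barrier less the acetoxy member's, the gap is +4.2 kcal/mol in the gas phase and +3.9 kcal/mol in the conductor-like model of toluene, a move of 0.3 kcal/mol. Taking the counted pairs of the class together, 350 pairs of 307 reactions, by size, the median move is 0.8 kcal/mol for a barrier and 0.2 kcal/mol for a gap, and eight gaps of ten move by 0.4 kcal/mol or less; 237 of the pairs have a gap that is called in the gas phase: in the conductor-like model of toluene the order is kept in 224 of these, turned round in none and too close to call in 13; this pair is among those counted. For a further pair of this class, the gap in the gas phase stands for the gap in the conductor-like model of toluene, give or take 0.4 kcal/mol in eight cases of ten; a single barrier is another matter: its median move, 0.8 kcal/mol, is at least twice the gap's, 0.2 kcal/mol; these numbers leave aside how near the continuum model comes to the truth. This pair's own move of the gap, 0.3 kcal/mol, lies within the 0.4 kcal/mol of eight in ten; the order of the two holds, with the acetoxy member the lower in the gas phase as in the conductor-like model of toluene.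

How often such an estimate holds was counted on some computed cases of the class; for further cases it may hold less often.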